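`C/[C:4](N)=[C:8](/N)[N:2]=[C:3](N)N`

The bonds to be made or altered are C3-C4, C8-C4, C8-N2 and C3-N2, in the reaction `C/[C:4](N)=[C:8](/N)[N:2]=[C:3](N)N>>C[C:4]1(N)[C:3](N)(N)[N:2]=[C:8]1N`. A carbon-carbon bond forms, a carbon-nitrogen single bond becomes a double bond, a carbon-carbon double bond becomes a single bond and a carbon-nitrogen double bond becomes a single bond: this step and the other members of its class, steps that start from one molecule, taken from a public data set and computed anew, share this pattern of bonds. Membership goes by the changing bonds and by which of them share an atom, not by what else the molecule bears; the largest member has 10 non-hydrogen atoms. The reactant `C/[C:4](N)=[C:8](/N)[N:2]=[C:3](N)N` is an open chain in which C4, C8, N2 and C3 stand in a row, with the double bonds C8-C4 and C3-N2 at its two ends and the single bond C8-N2 between them. C4 bears a methyl group and an amino group, C8 bears an amino group, and C3 bears two amino groups, so that N2 and C3 with its substituents make up a guanidine unit. C3-C4 forms between the two ends of the chain. C8-C4 drops to a single bond, C8-N2 rises to a double bond, and C3-N2 drops to a single bond. At the saddle point the reacting atoms form a ring of four atoms. The product `C[C:4]1(N)[C:8](N)=[N:2][C:3]1(N)N` is a four-membered ring of three carbon atoms and one nitrogen atom. In it C4 and C3 are neighbouring saturated carbons, C4 with the methyl and amino groups and C3 with the two amino groups, and C8, with its amino group, is the carbon of the ring's double bond. In this class one molecule passes through the saddle point; level, geometries and harmonic frequencies: B3LYP-D3(BJ)/def2-SVP, gas phase; both barriers count from the minimum at the reactant end of the path. The energy that vibrations keep at absolute zero, the zero-point energy, differs between starting point and saddle point: that difference is added to the electronic barrier. For this step the calculation gives 38.8 kcal/mol in electronic energy and 37.7 kcal/mol with zero-point energy: its correction is -1.1 kcal/mol. -0.9 kcal/mol is the median correction over 190 of the class's steps, and -1.7 kcal/mol to -0.4 kcal/mol holds four in five of them; the step told here lies inside that range. For a further step of the class: its electronic barrier less 0.9 kcal/mol, margin 0.8 kcal/mol: enough in at least four of five counted steps. Here: 38.8 kcal/mol less 0.9 kcal/mol leaves 37.9 kcal/mol, against 37.7 kcal/mol computed: 0.2 kcal/mol apart, inside the margin.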